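Start with what was on the forecaster's desk: the drawn structures, the list of bonds that change, the level, the medium and the questions asked. It had no number from the calculation in front of it.

The reaction as drawn is `C=[C:5]=[CH:8][C:2]#[N:4].[H][H]>>C=[CH:5][CH:8]=[C:2]=[NH:4]`. Partner A is `[H][H]`, which bears Ha and Hb, and partner B is `C=[C:5]=[CH:8][C:2]#[N:4]`, which bears C2, N4, C5 and C8.

I read this the way I would read any scheme. Ha ends up on C5, the middle carbon of the two cumulated double bonds, and Hb ends up on N4, the nitrogen of the cyano group. So C5-Ha and N4-Hb form and Hb-Ha breaks. Along the chain of partner B, C8-C5 drops to a single bond, C8-C2 rises to a double bond, and the triple bond N4-C2 drops to a double bond. With Ha, C5, C8, C2, N4 and Hb all taking part, the reacting atoms form a ring of six atoms.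

The forecaster reasoned that the addition would have to pay for breaking a strong nonpolar bond without much help from polarity. The forecaster thought that C5 would gain stability on turning from a cumulated carbon into a planar one. It reasoned that the nitrogen end would give part of that back, since a stable cyano group would become a much less stable unit. The forecaster concluded that the net reaction should release only a moderate amount of energy, so that the transition state should sit near the middle of the path. The forecaster judged partner B to be mildly polarized, with a basic nitrogen end and an electrophilic C5. That polarization should make the two forming bonds differ in length, and the forecaster expected N4-Hb to be the shorter one at the transition state and C5-Ha the longer.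

Now to what the calculation gives. Energies are given in electronic energy at ωB97M-V/def2-TZVP//B3LYP-D3(BJ)/def2-SVP in the gas phase, unless something else is named, and a barrier is counted from the separated molecules. For the whole step the calculation puts the cost at a 51.8 kcal/mol barrier in electronic energy above the separated molecules at ωB97M-V/def2-TZVP//B3LYP-D3(BJ)/def2-SVP in the gas phase. The blind forecast of 46.0 kcal/mol for the barrier in electronic energy above the separated molecules at ωB97M-V/def2-TZVP//B3LYP-D3(BJ)/def2-SVP in the gas phase was 5.8 kcal/mol too low. The path has a single stage.

Next come the distances, beginning with the bond that must break. Free hydrogen opens with an Hb-Ha distance of 0.76 Å at the reactant end of the path, and next comes an Hb-Ha distance of 1.02 Å at the transition state.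

At the carbon end, the optimised structure has a C5-Ha distance of 1.45 Å. The forecast of 1.50 Å for C5-Ha was 0.05 Å too long, which counts as a hit. The path then finishes with a C5-Ha distance of 1.10 Å at the product end of the path.

The nitrogen end shows an N4-Hb distance of 1.44 Å at the transition state. The forecast of 1.35 Å for N4-Hb was 0.09 Å too short, which counts as a hit. Here the path finishes with an N4-Hb distance of 1.03 Å at the product end of the path.

Distances tell me where the atoms sit, and I also want to see the bonding. Charges are IAO charges and bond orders are Wiberg bond orders in the IAO basis, at B3LYP-D3(BJ)/def2-SVP. The two new bonds compare directly: the bond order of C5-Ha at the transition state, 0.46, is larger than that of N4-Hb, 0.38. The old bond between the hydrogens carries a bond order of 0.43 for Hb-Ha at the transition state. The bonds inside partner B show a bond order of 2.43 for N4-C2, a bond order of 1.38 for C8-C2 and a bond order of 1.40 for C8-C5.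

Then there is the question of where the electrons go. Partner A has given up 0.12 e of charge at the transition state, and partner B has taken up 0.12 e of charge at the transition state. On the two hydrogens, the path starts from Hb with a charge of 0.01 e at the reactant end of the path and Ha with a charge of -0.01 e. The crossing point has Hb with a charge of 0.13 e at the transition state and Ha with a charge of -0.01 e.

The motion that carries the atoms across the top is a single imaginary frequency of 1573i cm-1. C5-Ha makes up 26% of the stretching of the three forming and breaking bonds in the imaginary mode, N4-Hb makes up 27% of the stretching of the three forming and breaking bonds in the imaginary mode, and Hb-Ha makes up 47% of the stretching of the three forming and breaking bonds in the imaginary mode.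

That leaves the position of the crossing point on the path. C5-Ha stands at 49% of its change in bond order at the transition state, and N4-Hb stands at 44% of its change in bond order. Hb-Ha stands at 57% of its change in bond order. The three forming and breaking bonds have made 50% of their change in bond order on average. The blind forecast that the transition state would be central holds: the saddle point is central.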